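What has to happen to turn this molecule into its isomer, and how high is the barrier: `OC[C@H:6]([CH2:7][CH:4]=[CH2:9])[CH:5]=[CH2:3]>>OC/[CH:6]=[CH:5]\[CH2:3][CH2:9][CH:4]=[CH2:7]`?

The bond to be made is C9-C3, and the bond to be broken is C7-C6. The step drawn here, read from left to right, is a Cope rearrangement.

Start with the reactant, an open-chain alcohol with seven carbons. C6 is its one stereocentre as drawn, and it bears a hydrogen, a hydroxymethyl group, a vinyl group made of C5 and C3, and an allyl group made of C7, C4 and C9. The two carbon-carbon double bonds are C5-C3 and C9-C4. Each ends in a methylene carbon, C3 in one and C9 in the other, and those two ends are the atoms of the bond to be made. The bond to be broken, C7-C6, lies in the middle of the chain of six carbons that runs C3, C5, C6, C7, C4, C9. The hydroxymethyl group stands on C6, and its carbon and oxygen keep the same bonds on both sides of the arrow.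

In the same step, C5-C3 drops to a single bond and C9-C4 drops to a single bond, while C6-C5 rises to a double bond and C4-C7 rises to a double bond. At the saddle point the reacting atoms form a ring of six atoms, a chair.

The product is again an open-chain alcohol, with C3 and C9 now neighbouring methylene carbons joined by the new bond. C6 bears a hydrogen and the hydroxymethyl group on the new C6-C5 double bond, drawn with that group and C3 on the same side, and the stereocentre is gone. C7 is now the methylene end of the new C4-C7 double bond.

Electronic energies in the gas phase, barriers from the reactant at its lowest located minimum; both levels on geometries from B3LYP-D3(BJ)/def2-SVP. 33.6 kcal/mol at B3LYP-D3(BJ)/def2-SVP, 40.0 kcal/mol at ωB97M-V/def2-TZVP: this step's barrier moves by +6.4 kcal/mol between the two. Over 506 steps of the class, computed alike, that change has a median of +7.2 kcal/mol; its middle eight tenths run from +5.5 kcal/mol to +9.3 kcal/mol: this step lies inside that span. The barrier at B3LYP-D3(BJ)/def2-SVP with the class's median added came within 2.1 kcal/mol of the barrier at ωB97M-V/def2-TZVP in eight of ten or more of these steps: allow for as much on a next step of the class. Tried on this step: 40.8 kcal/mol expected, 40.0 kcal/mol found at ωB97M-V/def2-TZVP: off by 0.8 kcal/mol, inside the allowance.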